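`CC(C)(C)[C@@H:8]1[CH:2]=[CH:7][CH2:6][S@:1](=O)[O:9]1`

A tert-butyl group sits on C8, a ring carbon bonded to oxygen, in the reaction `CC(C)(C)[C@@H:8]1[CH:2]=[CH:7][CH2:6][S@:1](=O)[O:9]1>>CC(C)(C)/[CH:8]=[CH:2]\[CH:7]=[CH2:6].O=[S:1]=[O:9]`. As drawn, from left to right, this step is a retro-hetero-Diels-Alder loss of sulfur dioxide from a sultine to a diene. The sultine `CC(C)(C)[C@@H:8]1[CH:2]=[CH:7][CH2:6][S@:1](=O)[O:9]1` is a six-membered ring that runs C8, C2, C7, C6, S1, O9 and back to C8. C8 carries the tert-butyl group and one hydrogen, and it is bonded to the ring oxygen O9 and to the alkene carbon C2. C2 and C7 each carry one hydrogen and are joined by the double bond of the ring. C6 is a methylene group between C7 and S1. S1 is bonded to C6 and O9, and it bears a second oxygen outside the ring, drawn with a double bond. C8 and S1 are stereocentres as drawn in the reactant, and neither remains one in the products.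

Two bonds break: C6-S1 and C8-O9. Both are ring bonds, and each joins a carbon attached to the C7-C2 double bond to an atom of the sulfur-oxygen unit. The tert-butyl group thus stands directly on one of the two carbons whose bonds to the heteroatoms break, while the other such carbon, C6, carries two hydrogens. No link between previously unbonded atoms appears in the drawing, and the ring comes apart into two molecules. The four ring carbons stay connected as the chain C8, C2, C7, C6 of the diene `[CH2:6]=[CH:7]/[CH:2]=[CH:8]\C(C)(C)C`, with the tert-butyl group on the end carbon C8 and a methylene end at C6. The second product, `O=[S:1]=[O:9]`, holds S1, O9 and the oxygen that was outside the ring. Within the carbon chain, C7-C2 drops to a single bond. C6-C7 rises to a double bond, and C2-C8 rises to a double bond. In the sulfur-oxygen unit, O9-S1 rises to a double bond, and the oxygen outside the ring keeps its double bond to S1. All of these changes belong to the same step.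

At B3LYP-D3(BJ)/def2-SVP in the gas phase: electronic energies, counted from the minimum at the reactant end of the path; a bond's progress is the share made of its change in Wiberg bond order between the path's two ends. This step's numbers are for its exo transition state. 24.6 kcal/mol is the barrier, +14.7 kcal/mol the reaction energy. The saddle point in numbers: C6-S1 2.34 Å (bond order 0.39) and C8-O9 2.05 Å (bond order 0.32). The 276 steps of its class, computed alike, have a median of 55% for how far the two breaking bonds have come at the saddle point, and eight of ten lie between 53% and 57%; here it is 61% on the mean: this step lies over the upper end of that span. Cut in two at their median reaction energy, +7.3 kcal/mol, these steps part so: the less uphill half has its saddle points at a median of 54%, the other half at 56%: in this class the bonds have come less far at the saddle points of the less uphill steps; this step is of the more uphill half. Three classes computed alike, in the order of their median reaction energies, each with that median and with the median of how far the bonds have come at its saddle points: a 1,3-dipolar cycloaddition of a nitrile imine to a carbonyl group, 66 steps: -43.4 kcal/mol, 26%; a [3,3]-sigmatropic rearrangement of an allylic imidate to an amide (the Overman type), 221 steps: -20.4 kcal/mol, 44%; this step's class, 276 steps: +7.3 kcal/mol, 55%. A next step of this step's class has 2 points to allow for around the class's median: eight of ten or more of its steps keep within that; less far the less uphill that next step is.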